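The bonds to be made and broken can all be read from the drawn reaction: `N#C[C:5](=[CH2:6])[CH-:9][N+:1]#[C:4]c1ccc(Br)cc1>>N#C[C:5]1=[CH:9][N:1]=[C:4](c2ccc(Br)cc2)[CH2:6]1`. The step drawn here, read from left to right, is a 1,5-electrocyclisation of a C-vinyl nitrile ylide. C4-C6 is the one bond that forms, and no bond breaks outright. The reactant is an open chain of five atoms, C6, C5, C9, N1 and C4, with formal charges on two of them. C9 carries one hydrogen and the minus charge, and N1 carries the plus charge. C4 is triple-bonded to N1 and bears the bromophenyl group. At the other end of the chain, C6 is a methylene end double-bonded to C5, and C5 bears the cyano group. With the new bond in place, C5-C6 drops to a single bond and C9-C5 rises to a double bond. C4-N1, drawn triple in the reactant, is drawn double in the product. The product has no formal charges and holds a new five-membered ring, closed by C4-C6, with C6 as its methylene carbon. The geometries come from B3LYP-D3(BJ)/def2-SVP; the barriers, electronic energies in the gas phase, count from the reactant at its lowest located minimum. This step's barrier is 12.2 kcal/mol at B3LYP/def2-SVP and 10.7 kcal/mol at B3LYP-D3(BJ)/def2-SVP: it moves by -1.5 kcal/mol. In its class 145 steps are computed alike, median move -1.1 kcal/mol; the middle eight tenths reach from -2.5 kcal/mol to -0.3 kcal/mol: this step lies inside that span. The steps scatter around the class's median move, -1.1 kcal/mol, by more than its size, so mind the allowance first; the barrier at B3LYP-D3(BJ)/def2-SVP of a next step computed alike is estimated by its barrier at B3LYP/def2-SVP with the class's median added, give or take 1.4 kcal/mol: in eight of ten cases or more a counted step stayed within the allowance. With nothing added this step's barrier at B3LYP/def2-SVP lies 1.5 kcal/mol from the one at B3LYP-D3(BJ)/def2-SVP; the class's median brings it to 11.1 kcal/mol, which is 0.4 kcal/mol off: within the allowance. The 145 steps counted include this step.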